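`C[c:2]1[cH:9][cH:1]oc(=O)[cH:4]1.CO[C:8]#[C:7]C>>CO[C:8]1=[C:7](C)[C@H:4]2C(=O)O[C@@H:1]1[CH:9]=[C:2]2C`

`O=c1o[cH:1][cH:9][c:2](C(F)(F)F)[cH:4]1.CO[C:8]#[C:7]C>>CO[C:8]1=[C:7](C)[C@@H:4]2C(=O)O[C@H:1]1[CH:9]=[C:2]2C(F)(F)F`

The pair shown is made of two reactions of a single class: from left to right as drawn, a Diels-Alder reaction of a 2-pyrone with an alkyne each time.

The single change between the two structures is the group on C2: the methyl member carries a methyl group there, and the trifluoromethyl member carries a trifluoromethyl group. On the left-hand side of each reaction stand two separate molecules. One is the pyrone, a six-membered ring. Its ring oxygen is bonded to C1 and to the carbonyl carbon, C4 is bonded to that carbonyl carbon, and the ring runs on from C4 through C2 and C9 back to C1. The other molecule is the alkyne, whose triple bond joins C7 and C8, with a methoxy group on C8 and a methyl group on C7. On the right-hand side of each reaction stands one bridged bicyclic molecule. It has two bonds that the left-hand side has not: C4-C7 and C1-C8, each a new bond between the pyrone and the alkyne. As drawn, no bond breaks. C7-C8 is a triple bond on the left and a double bond on the right. In the former pyrone ring, C2-C9 rises to a double bond, and C4-C2 and C9-C1 each drop to a single bond. On both sides the changed group sits on C2, which takes part in neither new bond. C2 is an end of C4-C2 and of C2-C9, and it stands next to C4, one end of C4-C7. C1, one end of C1-C8, lies two bonds away from C2, through C9.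

The structures of reactants and products were optimised once, at B3LYP-D3(BJ)/def2-SVP, and both levels use them; for both members the reaction energy is taken between the separate, relaxed molecules of the two sides, right-hand side less left-hand side; which member has the lower, that is the more negative, reaction energy is said only for differences above 1.0 kcal/mol; only the level changes; the reaction energies stay electronic and in the gas phase.

The methyl member has a reaction energy of -39.0 kcal/mol at M06-2X/def2-TZVP, the trifluoromethyl member one of -41.7 kcal/mol; the difference comes to 2.7 kcal/mol, and the lower value belongs to the trifluoromethyl member.

For the reaction energy at ωB97M-V/def2-TZVP the calculation returns -44.9 kcal/mol for the methyl member and -47.8 kcal/mol for the trifluoromethyl member; the trifluoromethyl member's reaction energy is the lower of the two, by 2.9 kcal/mol.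

On paper, the trifluoromethyl member's reaction forwards and the methyl member's backwards add up to an exchange, whose energy is the trifluoromethyl member's reaction energy less the methyl member's.

The shifts from M06-2X/def2-TZVP to ωB97M-V/def2-TZVP are -5.9 kcal/mol (the methyl member) and -6.1 kcal/mol (the trifluoromethyl member); with its sign, the difference is -2.7 kcal/mol before and -2.9 kcal/mol after the change, 0.2 kcal/mol apart.

For this class the count runs over 533 pairs, which draw on 315 reactions: one reaction energy shifts by 4.8 kcal/mol and a pair's difference by 0.5 kcal/mol (median sizes); in eight pairs out of ten the difference changes by 0.8 kcal/mol at most; ranking is possible at M06-2X/def2-TZVP for 421 pairs: at ωB97M-V/def2-TZVP the ranking comes out the same in 389, opposite in none, too close to call in 32; that count includes this pair.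

If the pair is a new one of this class, take the difference at ωB97M-V/def2-TZVP to be its value at M06-2X/def2-TZVP: within 0.8 kcal/mol of that value eight times out of ten; in 389 of the 421 ranked pairs the lower member stays the same; for a single reaction energy the median shift is 4.8 kcal/mol, two times the difference's 0.5 kcal/mol or more; the 0.8 kcal/mol reflects how the differences scatter, not how accurate either level is.

The rule, applied to this pair, misses by 0.2 kcal/mol, within the 0.8 kcal/mol allowed; and the trifluoromethyl member keeps the lower reaction energy from M06-2X/def2-TZVP to ωB97M-V/def2-TZVP.

How often such an estimate holds was counted on some computed cases of the class; for further cases it may hold less often.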